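Let us begin with what the forecaster could see, and what it could not. It had the drawn structures, the list of bonds that change, the level of theory and the medium. It had no number from the calculation. You are in the same position for a moment, so look at the reactant, `C1CC1[C:3]([CH2:9][CH2:4][CH:2]=[CH2:6])=[CH2:5]`.

What does the drawing tell you? There is a chain of six carbon atoms with a double bond at each end, and a cyclopropyl ring hangs on C3. Between the two alkene parts lies the single bond C4-C9, and that bond breaks. At the open ends of the chain a new bond, C6-C5, forms. C2-C4 rises to a double bond, and so does C9-C3. C6-C2 drops to a single bond, and C3-C5 does too. The six reacting atoms make a ring at the transition state, and the path asked about has that ring as a boat. Now compare `C=CCCC(=C)C1CC1` with `C=CCCC(=C)C1CC1`. You read the same string twice.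

How did the forecaster reason from there? The forecaster reasoned that reactant and product are one and the same molecule, because C3 keeps the cyclopropyl group and stays the middle carbon of its three-carbon unit on both sides. It concluded that the saddle point should lie at the midpoint of the path. The forecaster argued that the forming and the breaking bond would mirror each other, so their lengths at the saddle point should be equal. On the height, the forecaster thought that the boat would cost more than the chair alternative and would carry somewhat longer partial bonds. It also expected the cyclopropyl group to steady some unpaired-electron character on C3, which should tighten the geometry and take a little off the barrier. From these considerations it guessed one barrier and one common length for the two partial bonds.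

Now the calculation. Where do the two partial bonds stand at the saddle point? The calculation gives C6-C5 at 2.19 Å and C4-C9 at 2.17 Å at the transition state. For reference, it gives C4-C9 at 1.53 Å at the reactant end of the path, and for the new bond C6-C5 at 1.55 Å at the product end of the path. The saddle point carries a single imaginary frequency of 514i cm-1, and within that motion C6-C5 makes up 50% of the stretching of the two forming and breaking bonds in the imaginary mode.

How far have the bonds changed? A word on terms is needed here: by bond order is meant the Wiberg bond order in the IAO basis, by charge the IAO charge, at B3LYP-D3(BJ)/def2-SVP. The calculation gives a C6-C5 bond order of 0.42 at the transition state and a C4-C9 bond order of 0.43. As a measure of position, on average the two forming and breaking bonds stand at 50% of their change in bond order. As for the course of the path, along the path the bonds change in one stage.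

How high is the climb? You need the convention for energies at this point: what follows is electronic energy at ωB97M-V/def2-TZVP on geometries from B3LYP-D3(BJ)/def2-SVP in the gas phase wherever nothing else is named, with each barrier counted from the minimum at the reactant end of the path. The calculation gives a barrier of 44.4 kcal/mol in electronic energy above the minimum at the reactant end of the path at ωB97M-V/def2-TZVP//B3LYP-D3(BJ)/def2-SVP in the gas phase. Between the ends it gives a reaction energy of 1.0 kcal/mol in electronic energy between the minima at the two ends of the path at ωB97M-V/def2-TZVP//B3LYP-D3(BJ)/def2-SVP in the gas phase.

That leaves the guesses, and we take them one by one. On the place of the saddle point along the path: the blind forecast that the transition state would be central holds: this is a central transition state. On the new bond: the blind forecast of 2.08 Å for C6-C5 at the transition state came out 0.11 Å too short, which counts as a hit. On the bond being given up: the forecast of 2.08 Å for C4-C9 came out 0.09 Å too short, which counts as a hit. And on the height of the climb: the blind forecast of 40.0 kcal/mol for the barrier in electronic energy above the minimum at the reactant end of the path at ωB97M-V/def2-TZVP//B3LYP-D3(BJ)/def2-SVP in the gas phase came out 4.4 kcal/mol too low.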